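On the board we have two dipoles and one alkene. Let us draw the methyl member as it stands: `C/[N+:8]([CH2-:7])=[CH:1]/C.N#CC[CH:9]=[CH2:2]>>C[N:8]1[CH2:7][CH2:2][C@H:9](CC#N)[C@H:1]1C`. The dipole runs through C7, N8 and C1, and C7 is a bare methylene end. N8 carries a methyl group in both members. The alkene `[CH2:2]=[CH:9]CC#N` offers C9, which bears the cyanomethyl group, and the methylene end C2. Two bonds form, C1-C9 and C7-C2. The other member has the dipole `[CH2-:7]/[N+:8](C)=[CH:1]\[C:6](C)=O`, with an acetyl group where the methyl group stood. The one change therefore sits directly on C1, an atom that gains a bond.

From these structures the forecaster judged the alkene electronically bland in both members. The forecaster reasoned that the outcome should hinge on the dipole. The forecaster expected the acetyl group to pull electron density out of the dipole and leave it less nucleophilic. It reasoned that part of the acetyl conjugation would have to be given up on the way to the transition state. The forecaster argued that a methyl group on C1 would act as a weak donor and leave a more reactive dipole. The forecaster concluded that the methyl member would have the lower barrier, and it guessed a figure for the gap.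

Now we need energies. Here the level is ωB97M-V/def2-TZVP//B3LYP-D3(BJ)/def2-SVP in the gas phase, energies are told in electronic energy and a barrier is measured from the separated molecules, save where something else is named. The blind forecast that the methyl member would have the lower barrier holds: the barrier in electronic energy above the separated molecules at ωB97M-V/def2-TZVP//B3LYP-D3(BJ)/def2-SVP in the gas phase for the acetyl member, 3.6 kcal/mol, is higher than that for the methyl member, -1.6 kcal/mol. On the size of the gap, the blind forecast of 3.0 kcal/mol for the gap by which the methyl member would lie below the other, both barriers taken in electronic energy above the separated molecules at ωB97M-V/def2-TZVP//B3LYP-D3(BJ)/def2-SVP in the gas phase, came out 2.2 kcal/mol too small. In the calculation, the barrier in electronic energy above the separated molecules at ωB97M-V/def2-TZVP//B3LYP-D3(BJ)/def2-SVP in the gas phase of the methyl member lies 5.2 kcal/mol below that of the acetyl member. For the method that made the geometries, the barrier in electronic energy above the separated molecules at B3LYP-D3(BJ)/def2-SVP in the gas phase for the methyl member, -5.0 kcal/mol, is lower than that for the acetyl member, -1.2 kcal/mol.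

Let us turn to the transition states, one member beside the other. Bond orders are Wiberg bond orders in the IAO basis, at B3LYP-D3(BJ)/def2-SVP. The transition state is early in both members. We begin at the carbon that carries the group, C1, and its new bond C1-C9. The share of its change in bond order that C1-C9 has made at the transition state of the acetyl member, 23%, and that at the transition state of the methyl member, 23%, are about the same. Then we cross the dipole to C7, at its other end, and take C7-C2. The share of its change in bond order that C7-C2 has made at the transition state of the methyl member, 25%, is smaller than that at the transition state of the acetyl member, 39%. Staying with the methyl member, C7-C2 and C1-C9 are about equally far along at the transition state of the methyl member. Now we take both forming bonds as a pair. The mean share of their change in bond order that the two forming bonds have made at the transition state of the acetyl member, 31%, is larger than that at the transition state of the methyl member, 24%. How evenly do the two bonds change at each saddle point? The synchronicity at the transition state of the methyl member, 0.95, is larger than that at the transition state of the acetyl member, 0.75. Where does each path end? The reaction energy in electronic energy between the separate, relaxed molecules of the two sides at ωB97M-V/def2-TZVP//B3LYP-D3(BJ)/def2-SVP in the gas phase for the acetyl member, -59.2 kcal/mol, is higher than that for the methyl member, -73.5 kcal/mol. Does the share of change in C7-C2 go along with the barrier in this pair? In this pair the lower barrier in electronic energy above the separated molecules at ωB97M-V/def2-TZVP//B3LYP-D3(BJ)/def2-SVP in the gas phase goes with the smaller share of its change in bond order that C7-C2 has made at the transition state.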